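I look at the drawing: `c1ccc([C:1]#[N+:4][S-:6])cc1.Br[C:9]#[CH:8]>>Br[c:9]1[s:6][n:4][c:1](-c2ccccc2)[cH:8]1`. The forecaster's first thought on seeing it was that no bond cleavage would have to be paid for.

As drawn, from left to right, this step is a 1,3-dipolar cycloaddition of a nitrile sulfide to an alkyne. I sort out who is who before going on. Partner A is `[S-:6][N+:4]#[C:1]c1ccccc1`, which bears C1, N4 and S6, and partner B is `[CH:8]#[C:9]Br`, which bears C8 and C9. In partner A, C1 carries the phenyl ring and is bonded to N4, and N4 is bonded to S6. In partner B, C8 carries the hydrogen and C9 carries the bromine. C1-N4 and C8-C9 are both drawn as triple bonds. C1 must bond to C8 and S6 must bond to C9, so two bonds form. The drawn product has a five-membered ring.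

Now the reasoning from the structures alone. The forecaster reasoned that the nitrile sulfide was a highly reactive dipole. The forecaster thought that bromine would activate the alkyne. The forecaster argued that a stable ring arriving in the product would make the step strongly exothermic. The forecaster inferred its barrier from that pairing and that drive. The forecaster concluded that the transition state should sit early on the path. Both forming bonds should still be well stretched there. The forecaster reasoned that sulfur was a large, diffuse atom and would form long bonds. S6-C9 should therefore be the longer of the two forming bonds at the transition state.

I turn to the calculation now, one question at a time. The level is ωB97M-V/def2-TZVP//B3LYP-D3(BJ)/def2-SVP in the gas phase, the energies are given in electronic energy with zero-point energy and a barrier is counted from the separated molecules, unless something else is named.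

I start with the isolated partners and their frontier orbitals. The two possible pairings come to a gap of 5.7 eV from the HOMO of partner A to the LUMO of partner B at B3LYP-D3(BJ)/def2-SVP and a gap of 5.5 eV from the HOMO of partner B to the LUMO of partner A at B3LYP-D3(BJ)/def2-SVP. I note both and move on.

Next, the two ends of the step. How much energy separates them? The calculation gives a reaction energy of -86.4 kcal/mol between the separate, relaxed molecules of the two sides, in electronic energy with zero-point energy at ωB97M-V/def2-TZVP//B3LYP-D3(BJ)/def2-SVP in the gas phase.

Now the saddle point itself. The optimised structure has a single imaginary frequency of 381i cm-1, and the path runs in one stage. What does it cost to bring the partners into that shape? The electronic distortion energy of partner A at B3LYP-D3(BJ)/def2-SVP in the gas phase, 11.5 kcal/mol, is larger than that of partner B, 8.8 kcal/mol. Against those costs I set an electronic interaction energy of -12.3 kcal/mol between the two distorted partners at the transition state at B3LYP-D3(BJ)/def2-SVP in the gas phase.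

So how high is the pass? With the saddle point and the minima on both sides kept as optimised at B3LYP-D3(BJ)/def2-SVP, the barrier in electronic energy with zero-point energy above the separated molecules in the gas phase comes to 8.4 kcal/mol at B3LYP-D3(BJ)/def2-SVP, 15.2 kcal/mol at B3LYP/6-31G(d), 8.3 kcal/mol at B3LYP-D3(BJ)/6-31G(d), 12.3 kcal/mol at ωB97X-D/def2-SVP and 12.2 kcal/mol at ωB97M-V/def2-TZVP. The blind forecast of 15.0 kcal/mol for the barrier in electronic energy with zero-point energy above the separated molecules at ωB97M-V/def2-TZVP//B3LYP-D3(BJ)/def2-SVP in the gas phase proved 2.8 kcal/mol too high.

I take the forming bonds one at a time, beginning at the carbon end. The saddle point has a C1-C8 distance of 2.33 Å at the transition state. The forecast of 2.25 Å for C1-C8 proved 0.08 Å too short, which counts as a hit. Now the sulfur end. Here the structure has an S6-C9 distance of 2.75 Å. The forecast of 2.55 Å for S6-C9 proved 0.20 Å too short. For scale, I look at the finished ring, with a C1-C8 distance of 1.44 Å at the product end of the path and an S6-C9 distance of 1.73 Å.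

Lengths alone leave me short of a measure of progress, so I fix one convention: by bond order is meant the Wiberg bond order in the IAO basis, by charge the IAO charge, at B3LYP-D3(BJ)/def2-SVP. At the saddle point I read C1-C8 with a bond order of 0.22 at the transition state and S6-C9 with a bond order of 0.21. I check the two drawn triple bonds as well, and find C1-N4 with a bond order of 2.17 and C8-C9 with a bond order of 2.61. Charge moves between the partners too. Partner A has given up 0.09 e of charge at the transition state, and partner B has taken up 0.09 e of charge at the transition state.

One question remains: where on the path does the saddle point stand? C1-C8 stands at 18% of its change in bond order at the transition state, and S6-C9 stands at 18% of its change in bond order. The two forming bonds have made 18% of their change in bond order on average. On the position of the saddle point, the blind forecast that the transition state would be early holds: the saddle point is early.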